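Student: Which bonds change when `[H]/N=[CH:2]/C` and `[H]/N=[C:7](\C)[NH2:6]` give `[H]/N=C(C)\C(C)=N/[H]` and `N`, and how high is the climb?

Tutor: Look at the drawn structures. C2 is an imine carbon: it is doubly bonded to a nitrogen that bears a hydrogen, and it carries a methyl group and H2. C7 is an imine carbon as well, also with a methyl group, and in place of a hydrogen it carries the amino nitrogen N6. In the products C2 and C7 are joined, each keeping its methyl group and its imine nitrogen, and N6 has left with the former H2 as ammonia. So two bonds form and two break. C7-C2 forms and N6-H2 forms. C2-H2 breaks and C7-N6 breaks. The four reacting atoms C2, H2, N6 and C7 make a ring of four atoms at the transition state.

What would one expect from the structures alone? The forecaster reasoned that a four-atom ring with no catalyst should be costly. It reasoned that the bond from the imine carbon to its hydrogen should be hard to break. The forecaster thought the amino group a poor leaving group, and it thought that the conjugation of its lone pair with the imine would be lost. Some relief was expected from that lone pair, which should be able to accept H2. The forecaster argued that C7 would have to keep both the departing nitrogen and the incoming carbon, so the new carbon-carbon contact should be long. It reasoned that taking up H2 would be what turns the amino group into a leaving group, so H2 should lie close to N6.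

The saddle point and the energies are the RGD1 data set's: electronic energies at B3LYP-D3/TZVP in the gas phase, each side as the set optimised it, each molecule on its own. The set assigned the saddle point to this reaction with a trained classifier and reports no path followed from it at a DFT level. Bond orders (Wiberg, IAO basis) and IAO charges are ours, at B3LYP-D3(BJ)/def2-SVP on the set's geometries.

The optimised saddle point shows C7-C2 at 2.34 Å and N6-H2 at 1.08 Å and C2-H2 at 1.86 Å and C7-N6 at 1.52 Å at the transition state. On the carbon-carbon distance, the forecast of 2.00 Å for C7-C2 came out 0.34 Å too short. For the hydrogen, the forecast of 1.20 Å for N6-H2 came out 0.12 Å too long, which counts as a hit.

How far has each bond come? In terms of bond order, C7-C2 has made 26% of its change in bond order, and N6-H2 has made 71% of its change in bond order. The two breaking bonds come next: C2-H2 has made 82% of its change in bond order, and C7-N6 has made 27% of its change in bond order. The blind forecast that N6-H2 would be further along than C7-C2 at the transition state holds: at the transition state, N6-H2 is further along than C7-C2. Across the ring, on average the four forming and breaking bonds stand at 51% of their change in bond order at the transition state, and this is a central transition state.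

Now the energies. The calculation finds a barrier above the separate reactants that comes to 73.3 kcal/mol. As to that height, the blind forecast of 75.0 kcal/mol for the barrier came out 1.7 kcal/mol too high, which counts as a hit. The two sides are set against each other by a reaction energy that comes to 2.3 kcal/mol. The way back has a reverse barrier of 71.0 kcal/mol above the separate products.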